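What stands on the reacting atoms? The step as drawn is `CO[C:8]1=[CH:9]C[CH:3]=[CH:6]1.C1COC([CH:4]=[O:1])O1>>CO[C:8]1=[CH:6][C@@H:3]2C[C@H:9]1[C@H:4](C1OCCO1)[O:1]2`. C8 carries a methoxy group and is joined to C9 by a double bond. C3 and C9 are the ends of the diene, linked through a methylene carbon. C4 is the aldehyde carbon, double-bonded to O1, and it carries a five-membered ring with two oxygens. C9-C4 and C3-O1 are the new bonds. C8-C6 rises to a double bond, while C9-C8, C6-C3 and C4-O1 each drop to a single bond. As drawn, from left to right, this step is a hetero-Diels-Alder reaction of a diene with a heterodienophile.

What height would the structures alone suggest? From the structures one would expect the aldehyde to be a weaker partner than an alkene. The forecaster reasoned that the methoxy group and the cyclic, pre-organized diene would ease the climb. And how much energy should the step release? The forecaster argued that a carbonyl partner would release less energy than an all-carbon one. It reasoned that the carbonyl pi bond was strong and that the new carbon-oxygen bond was only moderately stronger. It thought lost conjugation of the methoxy group with the diene would eat into the gain, but that premise was mistaken, since the group stays conjugated in the product, with the C8-C6 double bond.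

A sceptic first asks which number is meant by "the barrier". The level is ωB97M-V/def2-TZVP//B3LYP-D3(BJ)/def2-SVP in the gas phase, the energies are given in electronic energy and a barrier is counted from the separated molecules, unless something else is named. For the bare saddle point, the calculation gives an 8.6 kcal/mol barrier above the separated molecules, in electronic energy at ωB97M-V/def2-TZVP//B3LYP-D3(BJ)/def2-SVP in the gas phase. The blind forecast of 23.0 kcal/mol for the barrier in electronic energy above the separated molecules at ωB97M-V/def2-TZVP//B3LYP-D3(BJ)/def2-SVP in the gas phase proved 14.4 kcal/mol too high.

Does that figure survive once the molecules vibrate? The first correction yields an 11.1 kcal/mol barrier above the separated molecules, in electronic energy with zero-point energy at ωB97M-V/def2-TZVP//B3LYP-D3(BJ)/def2-SVP in the gas phase. The enthalpy of activation is the heat content of the saddle point minus that of the separated molecules, with vibrational, rotational and translational energy included. That quantity comes to a 10.2 kcal/mol barrier above the separated molecules, in enthalpy at ωB97M-V/def2-TZVP//B3LYP-D3(BJ)/def2-SVP in the gas phase.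

What remains to be asked is the cost in free energy. The harmonic treatment returns a 25.5 kcal/mol barrier above the separated molecules, in free energy (harmonic, 1 atm) at ωB97M-V/def2-TZVP//B3LYP-D3(BJ)/def2-SVP in the gas phase. How much hangs on the low modes? Their other treatment yields a 25.6 kcal/mol barrier above the separated molecules, in free energy (low modes after Grimme, 1 atm) at ωB97M-V/def2-TZVP//B3LYP-D3(BJ)/def2-SVP in the gas phase. And the standard state? The harmonic treatment now returns a 23.6 kcal/mol barrier above the separated molecules, in free energy (harmonic, 1 M) at ωB97M-V/def2-TZVP//B3LYP-D3(BJ)/def2-SVP in the gas phase. The Grimme treatment delivers a 23.7 kcal/mol barrier above the separated molecules, in free energy (low modes after Grimme, 1 M) at ωB97M-V/def2-TZVP//B3LYP-D3(BJ)/def2-SVP in the gas phase.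

Where does the step lead? The path has a -14.5 kcal/mol reaction energy between the minima at the two ends of the path, in electronic energy at ωB97M-V/def2-TZVP//B3LYP-D3(BJ)/def2-SVP in the gas phase. It also has a -10.1 kcal/mol reaction energy between the minima at the two ends of the path, in electronic energy at B3LYP-D3(BJ)/def2-SVP in the gas phase. The calculation adds a -19.2 kcal/mol reaction energy between the separate, relaxed molecules of the two sides, in electronic energy at ωB97M-V/def2-TZVP//B3LYP-D3(BJ)/def2-SVP in the gas phase. The blind forecast of -12.0 kcal/mol for the reaction energy in electronic energy between the separate, relaxed molecules of the two sides at ωB97M-V/def2-TZVP//B3LYP-D3(BJ)/def2-SVP in the gas phase proved 7.2 kcal/mol too high.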